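Let us look at what the structures put on the board: `C1CC1[N+:2](=[CH2:1])[O-:3].FC(F)[C:4]#[CH:9]>>FC(F)[C:4]1=[CH:9][O:3][N:2](C2CC2)[CH2:1]1`. On one side stands the nitrone `[CH2:1]=[N+:2]([O-:3])C1CC1`, where C1 is a bare methylene end, N2 carries the cyclopropyl group and O3 is bonded to N2. On the other side stands the alkyne `[CH:9]#[C:4]C(F)F`, where C4 carries the difluoromethyl group and C9 carries only its hydrogen. We can read the new connections straight off the drawing: C1-C4 forms and O3-C9 forms. The product `FC(F)[C:4]1=[CH:9][O:3][N:2](C2CC2)[CH2:1]1` has a five-membered ring. The second member keeps all of this and alters one thing: N2 carries a (methoxycarbonyl)methyl group, as in `[CH2:1]=[N+:2]([O-:3])CC(=O)OC`. The change sits on N2, an atom that forms neither new bond, right next to C1 and O3, the two nitrone atoms that do.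

Before any number, let us retell what a forecaster expected from the structures alone. The forecaster reasoned that the difluoromethyl group would make the alkyne the electron-poor partner and that a better donor in the nitrone would lower the barrier. It reasoned that the ester would draw electron density away through the methylene and that the cyclopropyl ring would act as a mild donor. It expected the cyclopropyl member to have the lower barrier. It judged the size of the gap from the place of the group on the nitrogen.

Barriers are counted from the separated molecules; unless something else is named they are given in electronic energy, in the gas phase, at ωB97M-V/def2-TZVP//B3LYP-D3(BJ)/def2-SVP. On the ordering of the two members, the blind forecast that the cyclopropyl member would have the lower barrier does not hold: the barrier in electronic energy above the separated molecules at ωB97M-V/def2-TZVP//B3LYP-D3(BJ)/def2-SVP in the gas phase for the (methoxycarbonyl)methyl member, 7.5 kcal/mol, is lower than that for the cyclopropyl member, 9.7 kcal/mol. The blind forecast of 1.5 kcal/mol for the gap by which the cyclopropyl member would lie below the other, both barriers taken in electronic energy above the separated molecules at ωB97M-V/def2-TZVP//B3LYP-D3(BJ)/def2-SVP in the gas phase, came out 3.7 kcal/mol too large. Going across the pair, the barrier in electronic energy above the separated molecules at ωB97M-V/def2-TZVP//B3LYP-D3(BJ)/def2-SVP in the gas phase of the (methoxycarbonyl)methyl member lies 2.2 kcal/mol below that of the cyclopropyl member.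

Now we turn to the transition states and take the forming bonds one at a time. Bond orders are Wiberg bond orders in the IAO basis, at B3LYP-D3(BJ)/def2-SVP. N2 is bonded to both C1 and O3, and we start at the carbon end. At C1, C1-C4 at the transition state of the (methoxycarbonyl)methyl member, 2.27 Å, is longer than that bond at the transition state of the cyclopropyl member, 2.20 Å. We cross now to the oxygen end, to O3-C9. For that distance and for the progress of both bonds, the two members are about the same in the O3-C9 distance, the share of its change in bond order that C1-C4 has made and the share of its change in bond order that O3-C9 has made, all at the transition state. Within each member, the balance of the two bonds comes next. At the transition state of the cyclopropyl member, C1-C4 and O3-C9 are about equally far along, and C1-C4 and O3-C9 are about equally far along at the transition state of the (methoxycarbonyl)methyl member. The transition state is early in both members.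

We can also look at the product end of the step, where the reaction energy in electronic energy between the separate, relaxed molecules of the two sides at ωB97M-V/def2-TZVP//B3LYP-D3(BJ)/def2-SVP in the gas phase for the cyclopropyl member, -57.1 kcal/mol, is higher than that for the (methoxycarbonyl)methyl member, -59.2 kcal/mol. For a second pair of barriers, the barrier in electronic energy above the separated molecules at B3LYP-D3(BJ)/def2-SVP in the gas phase for the cyclopropyl member, 5.1 kcal/mol, is higher than that for the (methoxycarbonyl)methyl member, 2.4 kcal/mol.

Does the C1-C4 distance at the transition state go along with the barrier here?

In this pair the lower barrier in electronic energy above the separated molecules at ωB97M-V/def2-TZVP//B3LYP-D3(BJ)/def2-SVP in the gas phase goes with the longer C1-C4 distance at the transition state.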